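What are the barrier and the reaction energy of the step `Fc1ccc([C:5]#[CH:8])cc1.C[B:2](C)[Cl:7]>>C[B:2](C)/[CH:8]=[C:5](/c1ccc(F)cc1)[Cl:7]` at each of three levels of theory?

Two new bonds have to be made, C8-B2 and C5-Cl7, and one has to be broken, B2-Cl7. C8-C5 is drawn triple on the left and double on the right. C8 is the end carbon of the alkyne and carries its hydrogen; C5 carries the fluorinated benzene ring. B2 starts with two methyl groups and Cl7, and it keeps the methyl groups. In the drawn product, B2 stands on C8, Cl7 stands on C5, and both lie on the same side of the C8-C5 double bond. As drawn, from left to right, this step is a haloboration of an alkyne, boron and the halogen adding to one side over four centres.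

How high above the separated molecules is the saddle point between these two sides? What energy lies between the two sides themselves? How far do these two numbers differ from one level to another?

The saddle point and the minima on both sides were optimised at B3LYP-D3(BJ)/def2-SVP, in the gas phase. M06-2X/def2-TZVP and PBE0-D3(BJ)/def2-TZVP enter as single points on those structures. Energies are given in electronic energy at B3LYP-D3(BJ)/def2-SVP in the gas phase and a barrier is counted from the separated molecules, unless something else is named.

Take the level of the optimisation first: the calculation finds a barrier that comes to 10.4 kcal/mol in electronic energy above the separated molecules at B3LYP-D3(BJ)/def2-SVP in the gas phase. For the whole step, the calculation reports a reaction energy of -14.8 kcal/mol in electronic energy between the separate, relaxed molecules of the two sides at B3LYP-D3(BJ)/def2-SVP in the gas phase.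

What does M06-2X/def2-TZVP make of this saddle point? The step here faces a barrier that comes to 18.3 kcal/mol in electronic energy above the separated molecules at M06-2X/def2-TZVP//B3LYP-D3(BJ)/def2-SVP in the gas phase. Between the two sides of the step stands a reaction energy of -9.8 kcal/mol in electronic energy between the separate, relaxed molecules of the two sides at M06-2X/def2-TZVP//B3LYP-D3(BJ)/def2-SVP in the gas phase. How large is the shift from the level of the optimisation? In electronic energy in the gas phase, the change from B3LYP-D3(BJ)/def2-SVP to M06-2X/def2-TZVP//B3LYP-D3(BJ)/def2-SVP raises the barrier, counted from the separated molecules, by 7.9 kcal/mol.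

What does PBE0-D3(BJ)/def2-TZVP give for the same saddle point? Here the step faces a barrier that comes to 10.2 kcal/mol in electronic energy above the separated molecules at PBE0-D3(BJ)/def2-TZVP//B3LYP-D3(BJ)/def2-SVP in the gas phase, and between its two sides stands a reaction energy of -15.7 kcal/mol in electronic energy between the separate, relaxed molecules of the two sides at PBE0-D3(BJ)/def2-TZVP//B3LYP-D3(BJ)/def2-SVP in the gas phase. And the shift in this case? In electronic energy in the gas phase, the change from B3LYP-D3(BJ)/def2-SVP to PBE0-D3(BJ)/def2-TZVP//B3LYP-D3(BJ)/def2-SVP moves the barrier, counted from the separated molecules, by 0.2 kcal/mol: the two values count as about the same.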